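`N#CC[N:2]=[N+:7]=[N-:1].C/[CH:6]=[CH:3]\CO>>C[C@@H:6]1[N:1]=[N:7][N:2](CC#N)[C@@H:3]1CO`

`N#CC[N:2]=[N+:7]=[N-:1].CC/[CH:3]=[CH:6]\C>>CC[C@@H:3]1[N:2](CC#N)[N:7]=[N:1][C@@H:6]1C`

Read from left to right, both reactions drawn here are of one class: each is a 1,3-dipolar cycloaddition of an azide to an alkene.

The one change between the two drawings is the group on C3: a hydroxymethyl group in the hydroxymethyl member, an ethyl group in the ethyl member. C3 is an alkene carbon that takes on a new bond in the reaction, and the changed group sits directly on it. The azide partner is the same in both: cyanomethyl azide, a methylene carrying a cyano group on one side and the azide chain on the other. N2 is the azide nitrogen joined to that methylene, N7 the central nitrogen and N1 the terminal one. The alkene partner has its double bond between C3 and C6, with a methyl group on C6 in both members; it has four carbons and an alcohol oxygen in the hydroxymethyl member, five carbons and no oxygen in the ethyl member. Two bonds form, N2-C3 and N1-C6. No bond breaks outright: N2-N7 drops to a single bond, and C3-C6 drops to a single bond. The products are rings of five atoms, three nitrogens and two carbons, with N1 and N7 doubly bonded. The cyanomethyl group stays on N2, the methyl group on C6, and the group that differs on C3.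

No lower barrier is named where the two lie within 1.0 kcal/mol; each structure is the one optimised in the gas phase, with the solvent model added by a single-point calculation; either member's barrier starts from the separated molecules; all barriers here are electronic energies from one level, B3LYP-D3(BJ)/def2-SVP. The barriers in the gas phase are 10.0 kcal/mol for the hydroxymethyl member and 11.3 kcal/mol for the ethyl member; the hydroxymethyl member's is the lower by 1.3 kcal/mol. The hydroxymethyl member's barrier stands at 10.7 kcal/mol and the ethyl member's at 12.2 kcal/mol in a conductor-like polarizable continuum model of toluene, a gap of 1.5 kcal/mol with the hydroxymethyl member as the lower. The change from the gas phase to the conductor-like model of toluene moves the hydroxymethyl member's barrier by +0.7 kcal/mol and the ethyl member's by +0.9 kcal/mol; the gap between the two, counted as the ethyl member's barrier less the hydroxymethyl member's, changes from +1.3 kcal/mol to +1.5 kcal/mol, by 0.2 kcal/mol. For the 490 pairs counted in this class, which 505 reactions make up, barriers move by 0.8 kcal/mol in the median, gaps by 0.3 kcal/mol, each taken without its sign; in eight of ten pairs the gap moves by 0.6 kcal/mol at most; 278 of the pairs have a gap that is called in the gas phase: in the conductor-like model of toluene the order is kept in 253 of these, turned round in none and too close to call in 25; this pair is one of those counted. With a further pair of the class in view, carry the gap over from the gas phase to the conductor-like model of toluene unchanged and allow 0.6 kcal/mol, which covers eight cases of ten; the barriers themselves move at least twice as far: 0.8 kcal/mol in the median against 0.3 kcal/mol; the 0.6 kcal/mol comes from the spread of the gaps' moves and says nothing of the error of the continuum model. For this pair the gap's move is 0.2 kcal/mol: within the 0.6 kcal/mol that covers eight cases of ten; the order of the two holds, with the hydroxymethyl member the lower in the gas phase as in the conductor-like model of toluene.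

How often such an estimate holds was counted on some computed cases of the class; for further cases it may hold less often.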